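Let's begin with the bonds that have to be made, and here is the step as drawn: `C/[N+:4]([O-:5])=[CH:9]/C#N.COC(=O)[C:2]#[N:7]>>COC(=O)[C:2]1=[N:7][C@@H:9](C#N)[N:4](C)[O:5]1`. Two new bonds form, C9-N7 and O5-C2. What else changes in the drawing? C9-N4, a double bond in the first reactant, drops to a single bond. N7-C2 is a triple bond in the second reactant and is drawn double in the product. Now count the ring in the product: C2, N7, C9, N4 and O5, five atoms. What happens to the formal charges? On the left, N4 carries a plus and O5 a minus, and in the product you find neither. The cyano group stays on C9, the methyl group on N4 and the ester group on C2.

The step drawn here, read from left to right, is a 1,3-dipolar cycloaddition of a nitrone to a nitrile.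

What do you want to know about this step? How high is its barrier? From where do you count that barrier? And what becomes of the number when you keep the geometries and change the method?

You need one convention before any energy: energies are given in electronic energy at ωB97M-V/def2-TZVP//B3LYP-D3(BJ)/def2-SVP in the gas phase, unless something else is named, and a barrier is counted from the separated molecules. How high, then? The calculation gives a barrier of 13.6 kcal/mol in electronic energy above the separated molecules at ωB97M-V/def2-TZVP//B3LYP-D3(BJ)/def2-SVP in the gas phase.

Where does that count start? You have two partners, which gives you two possible zeros: the separated molecules, or the complex that they form. Start from the complex and you have a barrier of 21.6 kcal/mol in electronic energy above the complex of the two partners at ωB97M-V/def2-TZVP//B3LYP-D3(BJ)/def2-SVP in the gas phase. It is the same saddle point with another zero.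

Now ask how far apart the two zeros lie. Counted from the complex of the two partners the barrier in electronic energy at B3LYP-D3(BJ)/def2-SVP in the gas phase is 10.2 kcal/mol higher than counted from the separated molecules. Keep basis-set superposition in mind: with a double-zeta basis, partners that sit close use each other's basis functions, so the complex and the saddle point both come out a few kcal/mol too low relative to the separated molecules.

Let's keep every structure as it is. What does each method give? Side by side, the barrier in electronic energy above the separated molecules in the gas phase, always with the saddle point and the minima on both sides as optimised at B3LYP-D3(BJ)/def2-SVP, comes to 12.3 kcal/mol at B3LYP-D3(BJ)/def2-SVP, 11.7 kcal/mol at M06-2X/6-31G(d), 16.2 kcal/mol at ωB97X-D/6-311+G(d,p), 13.9 kcal/mol at ωB97X-D/def2-SVP and 13.6 kcal/mol at ωB97M-V/def2-TZVP.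

Now take each shift in turn, against the method that produced the geometries. Going from B3LYP-D3(BJ)/def2-SVP to M06-2X/6-31G(d)//B3LYP-D3(BJ)/def2-SVP, in electronic energy in the gas phase, moves the barrier, counted from the separated molecules, by 0.6 kcal/mol, which counts as about the same. Next, going from B3LYP-D3(BJ)/def2-SVP to ωB97X-D/def2-SVP//B3LYP-D3(BJ)/def2-SVP, in electronic energy in the gas phase, raises the barrier, counted from the separated molecules, by 1.6 kcal/mol. And going from B3LYP-D3(BJ)/def2-SVP to ωB97X-D/6-311+G(d,p)//B3LYP-D3(BJ)/def2-SVP, in electronic energy in the gas phase, raises the barrier, counted from the separated molecules, by 3.9 kcal/mol.

Where does the step lead, once the ring is closed? The path has a -11.2 kcal/mol reaction energy in electronic energy between the minima at the two ends of the path at B3LYP-D3(BJ)/def2-SVP in the gas phase. It also has a -17.6 kcal/mol reaction energy in electronic energy between the minima at the two ends of the path at ωB97M-V/def2-TZVP//B3LYP-D3(BJ)/def2-SVP in the gas phase.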